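Let us start with what stands on the board. The reactant `c1c[c:8]([NH2:6])[c:5]([CH3:9])o1` is a five-membered ring holding one oxygen. On C8 sits an amino group, with N6 carrying H6. On the neighbouring ring carbon C5, which is also bonded to the ring oxygen, sits a methyl group, with C9 carrying H9. The two substituents are on adjacent ring atoms.

Now we read the products. One is `[H]/[N:6]=[C:8]1/C=CO[C:5]1=[CH2:9]`, the other is `[H][H]`. Dihydrogen leaves, and its two atoms come from two different groups. C9-H9 breaks. N6-H6 breaks. H9-H6 forms. In what remains, C9-C5 rises to a double bond outside the ring, and C8-N6 rises to a double bond as well. Between them, C5-C8 drops to a single bond.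

If we trace the atoms that take part, we go H6, N6, C8, C5, C9, H9 and return to H6. At the saddle point the reacting atoms form a ring of six atoms.

The saddle point and the minima on both sides of it were optimised at B3LYP-D3(BJ)/def2-SVP in the gas phase; the two other levels we have are single points on those geometries. What we want to know is this: how high is the barrier to the loss of dihydrogen, and by how much does that number differ when the level is changed?

One remark on convention, so that we need it only once: what follows is electronic energy at B3LYP-D3(BJ)/def2-SVP in the gas phase wherever nothing else is named, with each barrier counted from the minimum at the reactant end of the path.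

We take the shifts ahead of the barriers themselves. For the M06-2X level, the calculation finds that in electronic energy in the gas phase, the change from B3LYP-D3(BJ)/def2-SVP to M06-2X/def2-TZVP//B3LYP-D3(BJ)/def2-SVP raises the barrier, counted from the minimum at the reactant end of the path, by 7.1 kcal/mol. For the ωB97M-V level, in electronic energy in the gas phase, the change from B3LYP-D3(BJ)/def2-SVP to ωB97M-V/def2-TZVP//B3LYP-D3(BJ)/def2-SVP raises the barrier, counted from the minimum at the reactant end of the path, by 6.6 kcal/mol.

Now the barriers themselves, with the levels in that order: with the saddle point and the minima on both sides kept as optimised at B3LYP-D3(BJ)/def2-SVP, the barrier in electronic energy above the minimum at the reactant end of the path in the gas phase comes to 71.0 kcal/mol at B3LYP-D3(BJ)/def2-SVP, 78.1 kcal/mol at M06-2X/def2-TZVP and 77.7 kcal/mol at ωB97M-V/def2-TZVP.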